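`CC(=O)OCC/[C:7]([CH2:1]COC(C)=O)=[O+:5]/[O-:9]`

The bond to make is H1-O9 and the bond to break is H1-C1, in the reaction `CC(=O)OCC/[C:7]([CH2:1]COC(C)=O)=[O+:5]/[O-:9]>>CC(=O)OCC/[C:7](=[CH:1]/COC(C)=O)[O:5][OH:9]`. The step drawn here, read from left to right, is a 1,4-shift of a hydrogen from the syn alkyl group of a carbonyl oxide to its end oxygen. The molecule on the left is a carbonyl oxide. C7 has a double bond to O5, which carries the formal plus charge, and O5 has a single bond to O9, which carries the formal minus charge. C7 also holds two carbon arms. One arm starts at C1, a methylene carbon that bears H1 and one other hydrogen. The next carbon along that arm is a second methylene, and its oxygen belongs to an acetate ester. The other arm on C7 is drawn as the same chain, with two methylene carbons and an acetate ester at the end. Counting from C1 through C7 and O5 to O9 gives four atoms, and H1 starts on the first of them and ends on the fourth. The molecule on the right is a hydroperoxide. H1 passes from C1 to O9, and O9 becomes the end of a chain that runs from C7 through O5. C1-C7 rises to a double bond. C7-O5 drops to a single bond. The formal charges on O5 and O9 are gone in this structure, and C1 now bears one hydrogen.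

One level serves throughout, B3LYP-D3(BJ)/def2-SVP, and the energies are electronic; nothing was optimised in a solvent model: the gas-phase geometries are kept, and the energy in such a model is computed on them as they are; each barrier stands above the reactant at its lowest located minimum. This step's barrier is 17.3 kcal/mol in the gas phase and 18.4 kcal/mol in a conductor-like polarizable continuum model of toluene: a change of +1.1 kcal/mol. Looking at all 62 counted steps of this class, the same change of medium shifts the barrier by +1.0 kcal/mol in the median, and by +0.5 kcal/mol to +1.6 kcal/mol in eight of ten; this step belongs to those counted and lies within that span. When a further step of the class is taken up, the class's rule gives that step's barrier in the conductor-like model of toluene as the one in the gas phase plus 1.0 kcal/mol, plus or minus 0.6 kcal/mol (so far does the span reach from its median); no error of a continuum model is in that margin, only the spread of the shift; more than half of the median shift is margin here (0.6 kcal/mol of 1.0 kcal/mol): the direction carries to a further step, the size much less so. Taking this step as the case, 17.3 kcal/mol plus 1.0 kcal/mol is 18.3 kcal/mol; in the conductor-like model of toluene the calculation finds 18.4 kcal/mol; the two lie 0.1 kcal/mol apart, inside the margin; the barrier in the gas phase, left as it is, lies 1.1 kcal/mol from the value computed in the conductor-like model of toluene.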